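Which bonds have to be made and broken in `COC[S:7]C.C[C:9](=[O:5])[O:2][OH:3]>>COC[S@@:7](C)=[O:3].C[C:9]([OH:5])=[O:2]`, and how high is the barrier of that step?

The step drawn here, read from left to right, is an oxidation of a sulfide or thiophene at sulfur by a peracid.

Two bonds have to be made, S7-O3 and H3-O5, and two have to be broken, O3-H3 and O3-O2. Two further bonds change their order: O2-C9 rises to a double bond, and C9-O5 drops to a single bond.

Take the two reactants one at a time. The sulfide `COC[S:7]C` is an open chain with no ring and no formal charge. Its sulfur, S7, carries two carbon groups: a methyl group on one side and a methoxymethyl group on the other, whose methylene carbon stands between S7 and the ether oxygen. The ether oxygen and the methyl groups take part in none of the bond changes.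

The peracid `C[C:9](=[O:5])[O:2][OH:3]` is also an uncharged open chain. C9 carries a methyl group, a double bond to the carbonyl oxygen O5 and a single bond to O2. O2 is joined to O3, and O3 carries H3, so the chain runs from C9 through O2 and O3 to H3. O3, the oxygen that is bound for sulfur, is the terminal oxygen of that chain. H3 is bound for O5, the oxygen at the other end of the acid group.

In the product `COC[S@@:7](C)=[O:3]`, S7 now bears O3 beside its two carbon groups, drawn as a double bond and with a defined configuration at S7. In the product `C[C:9](=[O:2])[OH:5]`, C9 bears a double bond to O2 and a single bond to O5, and O5 bears the former H3.

Gas phase, electronic energies, barriers from the separated molecules; the geometries come from B3LYP-D3(BJ)/def2-SVP.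

The barrier of this step: 5.7 kcal/mol at B3LYP-D3(BJ)/def2-SVP; 17.6 kcal/mol at ωB97M-V/def2-TZVP; the move, +11.9 kcal/mol.

For that change the class's median is +10.6 kcal/mol over 68 steps computed alike; eight of ten lie between +9.8 kcal/mol and +12.3 kcal/mol; this step lies inside that span.

In eight of ten or more of these steps the class's median, added to the barrier at B3LYP-D3(BJ)/def2-SVP, gave the barrier at ωB97M-V/def2-TZVP to within 1.7 kcal/mol: on a next step of the class computed alike allow for that much.

For this step too the sum came within the allowance: 16.3 kcal/mol, 1.3 kcal/mol from its barrier at ωB97M-V/def2-TZVP; without the median added the miss is 11.9 kcal/mol; this step is itself among the 68 steps counted.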